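`N[CH:9]([CH:2]=[C:3]=O)[CH2:4]O`

Student: How does the hydroxymethyl carbon get from C9 to C3 in this step, and what does the shift cost?

Let us begin with what the drawing shows. The reactant is `N[CH:9]([CH:2]=[C:3]=O)[CH2:4]O`. C9 bears an amino group, one hydrogen, the hydroxymethyl carbon C4 and the carbon C2. C2 is doubly bonded to C3, and C3 is in turn doubly bonded to an oxygen, so C2, C3 and that oxygen make up a cumulated unit. The product is `N/[CH:9]=[CH:2]\[C:3](=O)[CH2:4]O`. There C4 sits on C3, which is now a ketone carbon, and the amino group stands on a carbon-carbon double bond.

Setting the two drawings side by side gives the list of changes. C4-C9 breaks. C4-C3 forms. C3-C2 drops to a single bond, and C2-C9 rises to a double bond. The four reacting carbons C4, C9, C2 and C3 form a ring of four atoms at the transition state.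

What would one expect from the structures alone? A forecaster who saw only the drawings reasoned that a carbon group bridging over three centres should be costly. It reasoned that polarisation should soften this cost. The forecaster pictured C4 moving with its bonding pair onto C3, with the oxygen expected to take up negative charge. The forecaster thought that the nitrogen lone pair would stabilise the positive charge developing on C9. The forecaster argued that this stabilised charge separation should let the breaking of C4-C9 run ahead of the making of C4-C3. It therefore expected C4-C9 to be clearly stretched, and it expected C4-C3 to be the somewhat longer of the two contacts. The forecaster judged that the cost of bridging would be balanced against the charge stabilisation, and it guessed the barrier from that balance.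

Now the saddle point itself. The calculation gives lengths of 2.27 Å for C4-C9 and 2.11 Å for C4-C3 at the transition state. The guess that C4-C3 would be the longer of the two contacts did not hold. On the breaking bond: the forecast of 2.05 Å for C4-C9 came out 0.22 Å too short. On the forming bond: the forecast of 2.15 Å for C4-C3 came out 0.04 Å too long, which counts as a hit.

How far has each bond changed at that geometry? A word on the measures: bond orders are Wiberg bond orders in the IAO basis and charges are IAO charges, at B3LYP-D3(BJ)/def2-SVP on the data set's geometries. The calculation finds C4-C9 with a bond order of 0.31 at the transition state and C4-C3 with a bond order of 0.39. Counted as shares, C4-C9 stands at 68% of its change in bond order, and C4-C3 stands at 41% of its change in bond order. On the two changing bonds: the blind forecast that C4-C9 would be further along than C4-C3 at the transition state has the numbers leaning in its favour: they put C4-C9 ahead, though not by enough on every measure for a firm call. As an average, the two forming and breaking bonds have made 55% of their change in bond order on average at the transition state, and this is a central transition state.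

What of the two skeleton bonds in the four-membered ring? The calculation gives C3-C2 with a bond order of 1.56 at the transition state and C2-C9 with a bond order of 1.08.

Where does the charge sit on the three carbons that exchange partners? The calculation puts -0.18 e on C4, 0.36 e on C3 and 0.10 e on C9.

Only now does the question of cost come up, and it needs a convention: unless something else is named, an energy here is an electronic energy at B3LYP-D3/TZVP in the gas phase, and a barrier is counted from the reactant as the data set optimised it on its own. The RGD1 data set gives the energies, at B3LYP-D3/TZVP; ours, on the set's geometries, are the bond orders and charges, at B3LYP-D3(BJ)/def2-SVP; the set assigned the saddle point to this reaction with a trained classifier, and it reports no path followed from it at a DFT level. The data set lists this step in the opposite direction: the side told here as the reactant is the one that it lists as the product, and the barrier told here is counted from the data set's own energies of the saddle point and of that side.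

The calculation gives a 53.8 kcal/mol barrier in electronic energy at B3LYP-D3/TZVP in the gas phase (above the reactant as the data set optimised it on its own). On that height: the blind forecast of 33.0 kcal/mol for the barrier in electronic energy at B3LYP-D3/TZVP in the gas phase (above the reactant as the data set optimised it on its own) came out 20.8 kcal/mol too low.

How do the two sides compare? The calculation gives a reaction energy of -15.6 kcal/mol in electronic energy at B3LYP-D3/TZVP in the gas phase (between the molecules of the two sides, each as the data set optimised it on its own). For the way back, the calculation gives a reverse barrier in electronic energy at B3LYP-D3/TZVP in the gas phase (above the product as the data set optimised it on its own) that comes to 69.4 kcal/mol.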